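`[CH2:9]=[NH+:3][CH2-:5].COC(=O)C[C:8]#[CH:2]`

Look at the ring of five reacting atoms in this case: C9, N3, C5, C8 and C2. Here is the reaction as drawn; read it with those labels in hand: `[CH2:9]=[NH+:3][CH2-:5].COC(=O)C[C:8]#[CH:2]>>COC(=O)C[C:8]1=[CH:2][CH2:9][NH:3][CH2:5]1`. As drawn, from left to right, this step is a 1,3-dipolar cycloaddition of an azomethine ylide to an alkyne.

What do you have on the left? A three-atom unit: C9 is double-bonded to N3, N3 carries a hydrogen and the positive formal charge, and C5, on the other side of N3, carries the negative formal charge. And the second molecule? It has a triple bond between C8 and C2. C2 is the terminal carbon with its hydrogen, and C8 bears a methylene group that leads on to the methyl ester group.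

Now, which carbon meets which? Read the labels on the right and you see C2 bonded to C9 and C8 bonded to C5. Two bonds form, then: C9-C2 and C5-C8. C9-N3 drops to a single bond. C2-C8 is triple on the left and double on the right, and N3 ends up neutral with its hydrogen in place.

Before we walk along the path, you need two conventions. Throughout, here the level is B3LYP-D3(BJ)/def2-SVP in the gas phase, energies are told in electronic energy and a barrier is measured from the complex of the two partners, save where something else is named. Charges are IAO charges and bond orders are Wiberg bond orders in the IAO basis.

Keep your eyes on the two pairs of carbons that have to meet. What do you find at C9-C2 and C5-C8 on the climb? 25% into the stretch of the path in which the bonds change, the electronic energy at B3LYP-D3(BJ)/def2-SVP in the gas phase stands at 7.2 kcal/mol above the complex of the two partners; C9-C2 is 2.55 Å long (bond order 0.17), C5-C8 is 2.59 Å long (0.15).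

Where does the transition state lie? 30% of the stretch of the path in which the bonds change lies before the transition state. How high does the energy stand there? The calculation gives a 7.4 kcal/mol barrier in electronic energy above the complex of the two partners at B3LYP-D3(BJ)/def2-SVP in the gas phase. Beside it stands a 6.5 kcal/mol barrier in electronic energy above the complex of the two partners at ωB97M-V/def2-TZVP//B3LYP-D3(BJ)/def2-SVP in the gas phase.

How far have the forming bonds come at that saddle point? At the transition state the two forming bonds stand, on average, at 20% of their change in bond order; under 40% counts as early and over 60% as late, so it is early; the per cent of the stretch measures something else, the place on the way. Which of the two new bonds has come further there? C9-C2 and C5-C8 are about equally far along at the transition state.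

And along the whole stretch, do the two bonds change together or one after the other? Along the path C9-C2 and C5-C8 change together. Take the midpoint of each change: C9-C2 reaches half of its change at 51% of the stretch of the path in which the bonds change, and C5-C8 reaches half of its change at 53% of that stretch.

Now take C9-C2 and C5-C8 again, further along the path. 75% into the stretch of the path in which the bonds change, the electronic energy at B3LYP-D3(BJ)/def2-SVP in the gas phase stands at 29.4 kcal/mol below the complex of the two partners; C9-C2 is 1.89 Å long (bond order 0.82), C5-C8 is 1.93 Å long (0.78). The path goes on beyond the point at 75% of that stretch: the energy there is still 46.7 kcal/mol above the minimum at the product end of the path. The calculation finds a reaction energy that comes to -76.1 kcal/mol in electronic energy between the minima at the two ends of the path at B3LYP-D3(BJ)/def2-SVP in the gas phase.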